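A: The drawn structures come first: `c12cccn1c(C(=O)c1ccccc1)c(C)c(c2)C(=O)/[CH:3]=[CH:4]/c1ccc(cc1)F.o1[cH:7][cH:6][cH:2][cH:5]1>>O=C(c1n2c(ccc2)cc(C(=O)[C@H:3]2[C@H:5]3O[C@@H:7]([C@@H:4]2c2ccc(F)cc2)[CH:6]=[CH:2]3)c1C)c1ccccc1`.

B: Which atoms matter?

A: In the substrate, C3 and C4 are the alkene carbons; the ketone is bonded to C3 and the fluorophenyl ring to C4. In the furan, C5 and C7 are the two carbons bonded to oxygen. C4-C7 and C3-C5 are the new bonds. C3-C4 becomes single, C6-C2 turns into a double bond, and in the product the oxygen bridges C5 and C7.

B: And the class of the step?

A: As drawn, the step is a Diels-Alder reaction.

B: What could one reason from the drawings?

A: The forecaster had the drawings, the bonds that change, the method and what was asked, and no number. The forecaster judged the furan a poor diene. It thought the single ketone would activate the alkene only moderately. It reasoned that the fluorophenyl group would lose its conjugation with the alkene as C4 pyramidalises. It reasoned that the fused ring system on the ketone would donate into the carbonyl and weaken the activation further.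

B: What did it make of that for the barrier?

A: The forecaster concluded that each of these points would push the barrier up.

B: And the two new bonds?

A: The forecaster reasoned that C4, the beta carbon, would be the electrophilic site. It expected the carbonyl to accept negative charge developing at C3. It concluded that C4-C7 should be more advanced than C3-C5. It thought the aryl group on C4 would temper that gap and leave its direction unchanged.

B: Then to the calculation. What is the barrier?

A: The measure is gas-phase electronic energy, from the complex of the two partners. The neural network potential OrbMol v2 provided energies and structures. The potential mimics ωB97M-V with def2-TZVPD. Geometries and energies both carry a correction from a small network taught on like steps at the potential's target DFT level. The calculation yields an activation barrier of 26.1 kcal/mol. The blind guess of 25.0 kcal/mol for the barrier came out 1.1 kcal/mol too low. A single conformer and arrangement of the partners was followed, and a lower one is not ruled out.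

B: And the balance of the step?

A: This step carries a reaction energy of -2.6 kcal/mol between the two end minima.

B: Now the saddle point itself. What do the bonds show?

A: Bond orders (Wiberg) and charges were taken from GFN2-xTB. The two new bonds show C4-C7 with a bond order of 0.40 in the transition structure and C3-C5 with a bond order of 0.32. The alkene bond of the substrate carries C3-C4 with a bond order of 1.38. Inside the furan ring the calculation finds C7-C6 with a bond order of 1.28, C6-C2 with a bond order of 1.56 and C2-C5 with a bond order of 1.31. The furan has given up electron density at the saddle point, and the substrate has taken up electron density at the transition state.

B: What lengths do the new bonds reach in the product?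

A: They measure a C4-C7 distance of 1.57 Å at the product end and a C3-C5 distance of 1.58 Å in the path's last minimum.

B: And the distance between C4 and C7 in the transition structure?

A: The computed structure shows C4-C7 measuring 2.04 Å at the saddle point. The forecast of 2.05 Å for C4-C7 lay 0.01 Å too long.

B: What about the bond between C3 and C5?

A: Its partner shows a C3-C5 separation of 2.18 Å in the transition state. The guess of 2.38 Å for C3-C5 ended up 0.20 Å too long. The carbonyl group on the alkene lies away from the diene (exo), and the other approach is not told here.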